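Look first at what sits on the reacting atoms in the step in front of you: `C[CH2:8][O:5]N[N:2]=[O:1]>>C[CH2:8][N+:2](N[O-:5])=[O:1]`. The bonds that change in this step: a carbon-nitrogen bond forms and a carbon-oxygen bond breaks; the members of its class, steps that start from one molecule, drawn from two public data sets and recomputed here, share this pattern. Membership goes by the changing bonds and by which of them share an atom, not by what else the molecule bears; the largest member has 10 non-hydrogen atoms. Which atoms are these in your drawing? C8 is the methylene carbon of an ethyl group: it bears a methyl group, and in the reactant its other heavy neighbour is O5. O5 has a single bond on to a nitrogen that bears one hydrogen, and that nitrogen is bonded to N2. What stands on N2? It ends the chain with a double bond to O1, so you are looking at an open chain of six heavy atoms, with no formal charge anywhere. Where does the ethyl group go? C8-O5 breaks and C8-N2 forms, and the ethyl group passes from O5 to N2, an atom three bonds away from C8 in the reactant. What is new in the product? N2 now bears the ethyl group beside O1 and the neighbouring nitrogen, and it carries a formal positive charge. O5 keeps that nitrogen as its one neighbour and carries a formal negative charge. Gas phase, electronic energies, barriers from the minimum at the reactant end of the path; the geometries come from B3LYP-D3(BJ)/def2-SVP. At B3LYP-D3(BJ)/def2-SVP this step's barrier is 51.8 kcal/mol, at ωB97M-V/def2-TZVP 60.5 kcal/mol: a move by +8.7 kcal/mol. Its class, 120 steps computed alike, has a median of -0.6 kcal/mol for that change, with eight of ten from -2.1 kcal/mol to +3.6 kcal/mol: this step lies over the upper end of that span. A median move of -0.6 kcal/mol is less than the scatter around it: the allowance counts for more than the median; for a next step computed alike expect the barrier at ωB97M-V/def2-TZVP within 4.2 kcal/mol of its barrier at B3LYP-D3(BJ)/def2-SVP plus the class's median: the sum lay that near in eight of ten or more of the steps counted. This step's own two misses: 8.7 kcal/mol with nothing added, 9.3 kcal/mol with the median added (51.2 kcal/mol against 60.5 kcal/mol); the second is outside the allowance; for this one step adding the median widens the miss. This step belongs to the 120 steps counted.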